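`[CoH:5]<-1(<-[CH2:3]=[CH:6]1COCn1c([nH]c(c(c1Cc1ccccc1)C(C)C)=O)=O)(<-[C-:4]#[O+])(<-[C-]#[O+])<-[P:1](C)(c1ccccc1)C>>[Co:5](<-[C-:4]#[O+])([C@H:6]([CH3:3])COCn1c(Cc2ccccc2)c(C(C)C)c([nH]c1=O)=O)(<-[C-]#[O+])<-[P:1](C)(C)c1ccccc1`. C3-H5 forms, and Co5-H5 and Co5-C3 pass into an agostic contact. The drawing shows an insertion of an alkene into a cobalt-hydrogen bond that gives the branched alkyl. In the drawing, Co5 carries the hydride H5 and holds the terminal alkene C3-C6 side-on, and the phosphine is attached through P1. The alkene carbon C3 is a bare methylene end, whereas C6 bears an ether side chain that ends in a uracil ring with benzyl and isopropyl groups. The ligands on Co5 at the start include dimethylphenylphosphine and two carbon monoxide ligands. The origin of both energies and geometries is OrbMol v2 (a neural network potential); OrbMol v2 approximates ωB97M-V/def2-TZVPD, and a small network trained at this level on similar steps corrected energies and geometries alike. The final drawing has C6 attached to Co5 as a stereocentre, with C3 now a methyl group on it, and the side chain and the remaining ligands are carried through unchanged.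

The drawing leaves several questions open. Is the alkene in position for the transfer? At the start the alkene is already lined up with the bond from Co5 to H5. Which ligand stands opposite the migrating hydrogen? At the start P1 stands opposite H5 on Co5, and at the end it still stands opposite H5. Does the new methyl group keep any contact with the metal? At the end H5 and C3 are held by Co5 in an agostic contact that is not drawn. Which spin state applies? All three points were treated as singlets. How many ligand arrangements entered the calculation? One arrangement of the ligands was computed. Did the calculation reach beyond the alkene? No other reactive group of the molecule was tested.

The shape is followed first through the new bond. C3-H5 is 1.66 Å in the transition structure and 1.22 Å at the end. The tie of the hydrogen to the metal comes next. At the saddle point Co5-H5 stands at 1.49 Å; it is 1.48 Å at the start and 1.63 Å at the end. The alkene end C3 has its own contact with the metal. Co5-C3 goes from 2.18 Å at the start to 2.12 Å in the transition state and to 2.13 Å at the end. Within the former alkene, the link between the carbons runs as follows. C6-C3 is 1.36 Å at the start, 1.40 Å at the saddle and 1.47 Å at the end. The other alkene carbon settles onto the metal as the alkyl carbon. Co5-C6 runs from 2.08 Å at the saddle point to 1.98 Å at the end. The spectator ligands complete the picture. At the transition state Co5-P1 is 2.17 Å; it is 2.20 Å at the start and 2.12 Å at the end. Co5-C4 is 1.77 Å at the start, 1.78 Å at the saddle and 1.82 Å at the end.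

The energies come last. Numbers mean gas-phase electronic energy, counted from the starting form. The forward climb meets a 1.6 kcal/mol barrier. One starting conformer underlies the barrier. Counted from the start, the final form is 2.3 kcal/mol lower. The same saddle point sets 3.9 kcal/mol for the reverse step. The reading of these energies needs care. One barrier of the step, forward or back, is near the error of the method. The electronic energies include no zero-point energy, while a hydrogen moves in this step. The earlier and later steps of the cycle were not computed. The calculation did not choose which carbon ends on cobalt; the drawing set it.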